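The question: for the step `COCC[S:8]C.C1CC1[CH2:3][Br:6]>>COCC[S@@+:8](C)[CH2:3]C1CC1.[Br-:6]`, how high is the barrier, how long are the two changing bonds at the transition state, and what does that transition state look like?

The forecaster could see the structures, the bonds that change, the level, the medium and what was asked, but it could see no number of the calculation. The step drawn here, read from left to right, is a bimolecular alkylation of a sulfide by an alkyl halide to a sulfonium salt. Partner A is `COCC[S:8]C`, which bears S8, and partner B is `[Br:6][CH2:3]C1CC1`, which bears C3 and Br6. Partner A is a sulfide whose S8 carries a methyl group and a methoxyethyl arm. Partner B holds a three-membered ring. C3 is a methylene carbon joined to that ring and to Br6. S8-C3 forms and C3-Br6 breaks in the step. Both partners are neutral as drawn, and the products are a sulfonium cation and a bromide anion.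

The forecaster reasoned that S8 would attack C3 from the side opposite to Br6. It thought the sulfur a moderately good nucleophile, and it judged the methyl group and the methoxyethyl arm ordinary substituents. The forecaster argued that a polar medium would stabilise the charge separation, but it reasoned that binding two molecules would still cost entropy. The forecaster assumed that the small ring would leave the backside approach open. It reasoned that the bent bonds of the ring could donate a little electron density to C3, which would slightly lower the barrier. The forecaster thought bromide a good leaving group. The forecaster inferred a figure for the barrier from these points. The forecaster pictured a fairly symmetric transition state. It expected C3-Br6 to be stretched well beyond its equilibrium length, and it expected S8-C3 to be still long. It guessed a figure for each of the two lengths. The forecaster concluded that the transition state would be central, because bond making and bond breaking should be comparably advanced.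

Now the calculation, beginning with the partners themselves. Among their frontier orbitals, the gap from the HOMO of partner A to the LUMO of partner B at B3LYP-D3(BJ)/ma-def2-SVP (with p functions on hydrogen), 5.7 eV, is smaller than the gap from the HOMO of partner B to the LUMO of partner A at B3LYP-D3(BJ)/ma-def2-SVP (with p functions on hydrogen), 8.0 eV.

Next comes the breaking bond, which the calculation gives as C3-Br6 measuring 2.01 Å at the reactant end of the path and C3-Br6 measuring 2.65 Å at the transition state. The forecast of 2.50 Å for C3-Br6 was 0.15 Å too short, which counts as a hit. For the forming bond the optimised structures have S8-C3 measuring 1.84 Å at the product end of the path and S8-C3 measuring 2.67 Å at the transition state. On this distance, the forecast of 2.40 Å for S8-C3 was 0.27 Å too short. The three reacting atoms span an angle S8-C3-Br6 of 154° at the transition state.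

The energies come next. Unless something else is named, an energy here is a free energy (harmonic, 1 M) at PBE0-D3(BJ)/def2-TZVP on geometries from B3LYP-D3(BJ)/ma-def2-SVP (with p functions on hydrogen) in a conductor-like polarizable continuum model of acetonitrile, and a barrier is counted from the separated molecules; the geometries were optimised in that medium too. The step as a whole comes with a reaction energy of -2.9 kcal/mol in free energy (harmonic, 1 M) between the separate, relaxed molecules of the two sides at PBE0-D3(BJ)/def2-TZVP//B3LYP-D3(BJ)/ma-def2-SVP (with p functions on hydrogen) in a conductor-like polarizable continuum model of acetonitrile. The climb to the transition state comes out as a 21.7 kcal/mol barrier in free energy (harmonic, 1 M) above the separated molecules at PBE0-D3(BJ)/def2-TZVP//B3LYP-D3(BJ)/ma-def2-SVP (with p functions on hydrogen) in a conductor-like polarizable continuum model of acetonitrile. The blind forecast of 22.0 kcal/mol for the barrier in free energy (harmonic, 1 M) above the separated molecules at PBE0-D3(BJ)/def2-TZVP//B3LYP-D3(BJ)/ma-def2-SVP (with p functions on hydrogen) in a conductor-like polarizable continuum model of acetonitrile was 0.3 kcal/mol too high, which counts as a hit.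

What remains is the electronic makeup of the transition state. The charges are IAO charges and the bond orders are of Wiberg's kind, in the IAO basis, at B3LYP-D3(BJ)/ma-def2-SVP (with p functions on hydrogen). On the sulfur side the charges are 0.03 e on S8 at the reactant end of the path and 0.19 e on S8 at the transition state. On the bromine side the charges are -0.17 e on Br6 at the reactant end of the path and -0.70 e on Br6 at the transition state. The optimised saddle structure has S8-C3 with a bond order of 0.27 and C3-Br6 with a bond order of 0.37. S8-C3 has made 29% of its change in bond order, and C3-Br6 has made 61% of its change in bond order. The two forming and breaking bonds have made 45% of their change in bond order on average, with a synchronicity of 0.64 at the transition state. At the transition state, S8-C3 is less advanced than C3-Br6. Bond making and bond breaking are thus less evenly advanced than the forecaster expected. Along the path the bonds change in one stage. As to the look of the saddle point, the blind forecast that the transition state would be central holds: the transition state is central.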